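What does the saddle point look like when `N#CC#[N+][O-]` and `N#C/C=C/Cl` join into one ring?

The labelled reaction is `N#C[C:5]#[N+:2][O-:7].N#C/[CH:1]=[CH:4]/Cl>>N#C[C:5]1=[N:2][O:7][C@@H:1](C#N)[C@@H:4]1Cl`. One partner carries the chain C5, N2, O7, with a cyano group on C5 and a formal negative charge on O7. The other is an alkene, C1 and C4, with a cyano group on C1 and a chlorine on C4. In the product C5-C4 forms and O7-C1 forms, so a ring closes. C4-C1 drops to a single bond, and C5-N2 drops from a triple to a double bond. The reacting atoms form a ring of five atoms at the transition state.

How close have the two ends come at the saddle point? The optimised structure has 2.12 Å for C5-C4 and 2.33 Å for O7-C1 at the transition state. For scale, the finished ring shows a C5-C4 distance of 1.51 Å at the product end of the path and an O7-C1 distance of 1.45 Å.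

How much bonding do these distances carry? Here bond orders are Wiberg bond orders in the IAO basis and charges are IAO charges, at B3LYP-D3(BJ)/def2-SVP. In these terms, the bond order of C5-C4 at the transition state, 0.34, is larger than that of O7-C1, 0.22. The old bonds can be asked the same thing, and the calculation finds C4-C1 with a bond order of 1.51 at the transition state and C5-N2 with a bond order of 1.96.

Where between reactant and product does this point lie? As a measure, the two forming bonds have made 29% of their change in bond order on average. By that measure this is an early transition state.

Does the path pause anywhere between the two ends? In the calculation, the path runs in one stage.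

Which motion carries the system over the top? The saddle point has a single imaginary frequency of 462i cm-1, and C5-C4 makes up 74% of the stretching of the two forming bonds in the imaginary mode.

Does charge build up on the oxygen end on the way? The computed charges are -0.28 e on O7 at the reactant end of the path and -0.23 e on O7 at the transition state.

How high is the climb? For the energies, the level is ωB97M-V/def2-TZVP//B3LYP-D3(BJ)/def2-SVP in the gas phase and the energies are given in electronic energy, unless something else is named; a barrier is counted from the complex of the two partners. The step has a barrier in electronic energy above the complex of the two partners at ωB97M-V/def2-TZVP//B3LYP-D3(BJ)/def2-SVP in the gas phase that comes to 19.7 kcal/mol.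

How does that height depend on the method? On fixed geometries, with the saddle point and the minima on both sides kept as optimised at B3LYP-D3(BJ)/def2-SVP, the barrier in electronic energy above the complex of the two partners in the gas phase comes to 17.9 kcal/mol at B3LYP-D3(BJ)/def2-SVP, 18.4 kcal/mol at B3LYP-D3(BJ)/def2-TZVP, 21.0 kcal/mol at ωB97X-D/def2-SVP, 21.8 kcal/mol at ωB97X-D/def2-TZVP and 19.7 kcal/mol at ωB97M-V/def2-TZVP.

Where does the step end? The ring closure comes with a reaction energy of -39.5 kcal/mol in electronic energy between the minima at the two ends of the path at ωB97M-V/def2-TZVP//B3LYP-D3(BJ)/def2-SVP in the gas phase.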